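`C[Si](C)(C)Cc1ccc(-[c:1]2[n:6][s:8][c:4](=O)[o:5]2)s1`

Take the bonds that have to be made and broken, C1-O5 and S8-C4 among them, and read them off the reaction as drawn: `C[Si](C)(C)Cc1ccc(-[c:1]2[n:6][s:8][c:4](=O)[o:5]2)s1>>C[Si](C)(C)Cc1ccc([C:1]#[N+:6][S-:8])s1.O=[C:4]=[O:5]`. The step drawn here, read from left to right, is a loss of carbon dioxide from a 1,3,4-oxathiazol-2-one to a nitrile sulfide.

What do you have on the left? One molecule, built around a five-membered ring of labelled atoms: C1, N6, S8, C4 and O5, in that order round the ring. C1 carries a thiophene ring, joined through a carbon next to the thiophene sulfur. The other carbon next to that sulfur bears a methylene group, and the methylene links to a silicon atom with three methyl groups. That side chain carries no label, and none of its bonds changes in the drawing. C4 carries a carbonyl oxygen outside the ring. The ring neighbours of C1 are N6 and O5; those of C4 are S8 and O5. So O5 bridges the two carbons.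

Which bonds go? Two break: C1-O5 and S8-C4. Does a new bond form between atoms that were apart? You find none: the two remaining changes are between atoms already bonded. C4-O5 rises to a double bond. C1-N6 is a ring bond on the left and a triple bond on the right. On the right you have two molecules: carbon dioxide, in which C4 bears O5 and the carbonyl oxygen, and the thiophene now bearing the open chain of C1, N6 and S8, with a formal positive charge on N6 and a formal negative charge on S8.

Electronic energies in the gas phase, barriers from the reactant at its lowest located minimum; both levels on geometries from B3LYP-D3(BJ)/def2-SVP. 33.3 kcal/mol at B3LYP-D3(BJ)/def2-SVP, 32.5 kcal/mol at B3LYP-D3(BJ)/def2-TZVP: this step's barrier moves by -0.8 kcal/mol between the two. Of its class 170 steps are computed alike: for them that move has a median of -0.6 kcal/mol, and eight of ten lie between -1.0 kcal/mol and -0.3 kcal/mol: this step lies inside that span. Add the class's median to a barrier at B3LYP-D3(BJ)/def2-SVP: in eight of ten or more of these steps the sum lay within 0.4 kcal/mol of the barrier at B3LYP-D3(BJ)/def2-TZVP; on a next step of the class allow for as much. This step's own sum, 32.7 kcal/mol, misses its barrier at B3LYP-D3(BJ)/def2-TZVP by 0.2 kcal/mol: within the allowance; taken as it is, the barrier at B3LYP-D3(BJ)/def2-SVP misses that at B3LYP-D3(BJ)/def2-TZVP by 0.8 kcal/mol; this step is one of the 170 steps counted. B3LYP-D3(BJ)/def2-TZVP puts this step's barrier too low: on the same geometries ωB97M-V/def2-TZVP gives 41.0 kcal/mol.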